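How high is the barrier of this step, and what does its transition state look like: `[cH:3]1[cH:9][cH:7][n:10][n:4][cH:2]1.CO/[CH:5]=[CH:6]/C#N>>CO[C@H:5]1[C@@H:7]2[CH:9]=[CH:3][C@@H:2]([N:4]=[N:10]2)[C@@H:6]1C#N`?

Let us begin with what the forecaster could see, and what not. It saw the drawn structures and the bonds that change, and it saw no number of the calculation. You can stand in the same place, so read the drawing with me.

As drawn, from left to right, this step is a Diels-Alder reaction of an azine with an alkene or allene.

Partner A is `[cH:3]1[cH:9][cH:7][n:10][n:4][cH:2]1`, which bears C2, C3, N4, C7, C9 and N10, and partner B is `CO/[CH:5]=[CH:6]/C#N`, which bears C5 and C6.

Partner A is a six-membered ring with two neighbouring nitrogen atoms. Going round it, C2 is bonded to N4, N4 to N10, N10 to C7, C7 to C9, C9 to C3, and C3 back to C2. In partner B, C5 carries the methoxy group and C6 carries the cyano group. Two bonds form: C7-C5 and C2-C6. In the drawn product, N10-N4 and C3-C9 are double bonds and C5-C6 is a single bond.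

Now follow the forecaster's thinking. The forecaster reasoned that both ring nitrogens would pull electron density from C2 and C7. It reasoned that the filled orbital of the alkene should therefore meet the empty orbital of the ring. The forecaster expected the methoxy group on C5 to push density onto C6, which should make C6 the nucleophilic end and C5 the electrophilic end. It inferred that C2-C6 should be clearly shorter than C7-C5 at the transition state.

For the height of the climb, the forecaster reasoned that the ring would have to surrender its aromatic stabilisation. It also judged that the cyano group should blunt the donation of the methoxy group, which would leave the alkene only moderately nucleophilic. The forecaster argued that the bicyclic adduct would offer only a weak thermodynamic pull. It concluded that the transition state should lie roughly midway along the path, since the ring stabilisation would have to be partly given up before either bond had come far. It reasoned its way to a figure for the barrier and a length for each new bond.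

Now we can turn to the calculation. The level is PBE0-D3(BJ)/def2-TZVP//B3LYP-D3(BJ)/def2-SVP in the gas phase, the energies are given in electronic energy with zero-point energy and a barrier is counted from the separated molecules, unless something else is named.

The calculation's opening figure is a barrier of 29.7 kcal/mol in electronic energy above the separated molecules at B3LYP-D3(BJ)/def2-SVP in the gas phase. The climb you asked about comes out as a barrier of 29.4 kcal/mol in electronic energy with zero-point energy above the separated molecules at PBE0-D3(BJ)/def2-TZVP//B3LYP-D3(BJ)/def2-SVP in the gas phase. The blind forecast of 27.0 kcal/mol for the barrier in electronic energy with zero-point energy above the separated molecules at PBE0-D3(BJ)/def2-TZVP//B3LYP-D3(BJ)/def2-SVP in the gas phase lies 2.4 kcal/mol under the calculated value.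

The step as a whole comes with a reaction energy of -1.0 kcal/mol in electronic energy with zero-point energy between the separate, relaxed molecules of the two sides at PBE0-D3(BJ)/def2-TZVP//B3LYP-D3(BJ)/def2-SVP in the gas phase.

What does the climb pay for? Bending each molecule into its transition-state shape has a price, and the electronic distortion energy of partner A at B3LYP-D3(BJ)/def2-SVP in the gas phase, 31.9 kcal/mol, is larger than that of partner B, 22.0 kcal/mol. Next comes an electronic interaction energy of -24.3 kcal/mol between the two distorted partners at the transition state at B3LYP-D3(BJ)/def2-SVP in the gas phase.

Let us take the shape of the path and then the geometry at its top. The path runs in one stage. The optimised saddle point has C7-C5 measuring 2.10 Å at the transition state. The forecast of 2.55 Å for C7-C5 is 0.45 Å longer than the calculated value. For the other new bond, the same structure has C2-C6 measuring 2.02 Å. The forecast of 2.15 Å for C2-C6 is 0.13 Å longer than the calculated value and counts as a hit. For comparison, the path ends with C7-C5 measuring 1.57 Å at the product end of the path and C2-C6 measuring 1.56 Å.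

Lengths are one measure, and bond orders are another. Charges are IAO charges and bond orders are Wiberg bond orders in the IAO basis, at B3LYP-D3(BJ)/def2-SVP. The saddle point carries a bond order of 0.43 for C7-C5 at the transition state and a bond order of 0.49 for C2-C6. Of the bonds already present, the structure shows a bond order of 1.67 for N10-N4, a bond order of 1.66 for C3-C9 and a bond order of 1.23 for C5-C6. How far has each new bond come? C7-C5 has made 47% of its change in bond order, and C2-C6 has made 53% of its change in bond order. The two forming bonds have made 50% of their change in bond order on average. The blind forecast that the transition state would be central holds: the transition state is central.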